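Take the bonds in `C[C@:6]1(C2CCCC2)[CH2:5][CH:1]=[N:7]1>>C/[C:6](C1CCCC1)=[N:7]/[CH:1]=[CH2:5]`: C5-C6 has to break, and no new bond joins two atoms that were apart. C5-C1 rises to a double bond. N7-C6 rises to a double bond. C1-N7 drops to a single bond.

Now I read the reactant, `C[C@:6]1(C2CCCC2)[CH2:5][CH:1]=[N:7]1`. It holds a four-membered ring. I go round that ring atom by atom. C6 is a quaternary carbon: it carries a methyl group and a cyclopentyl group, and it is bonded to C5 and to N7. C5 is a methylene between C6 and C1. C1 bears one hydrogen and is double-bonded to N7.

Now the product, `[CH2:5]=[CH:1]/[N:7]=[C:6](/C)C1CCCC1`. I read it as a chain. C5 is a terminal methylene, double-bonded to C1. C1 is bonded to N7. N7 is double-bonded to C6, and C6 still carries the methyl group and the cyclopentyl group. C1 and C5 stay bonded, and so do C1 and N7, and so do N7 and C6. The link between C5 and C6 is the one that goes. So the ring opens into the chain C5, C1, N7, C6.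

The step drawn here, read from left to right, is a four-electron ring opening of a 1-azetine.

C5-C6 is the one bond drawn as broken. For its strength along the way, I note that bond orders are Wiberg bond orders in the IAO basis. Energies need a convention too: unless something else is named, an energy here is an electronic energy at B3LYP-D3(BJ)/def2-SVP in the gas phase and a barrier is counted from the minimum at the reactant end of the path. The path has a single stage.

I take up the path at C5-C6. The point at 2% of the stretch of the path in which the bonds change has an electronic energy at B3LYP-D3(BJ)/def2-SVP in the gas phase of 14.6 kcal/mol above the minimum at the reactant end of the path, with 1.78 Å for C5-C6 (bond order 0.91).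

At what point has C5-C6 made half of its change? C5-C6 has made half of its change by 45% of the stretch of the path in which the bonds change.

Where does the transition state lie? The transition state is reached at 43% of that stretch.

How high is the barrier? The climb comes out as a barrier of 33.8 kcal/mol in electronic energy above the minimum at the reactant end of the path at B3LYP-D3(BJ)/def2-SVP in the gas phase. Beside it stands a barrier of 37.1 kcal/mol in electronic energy above the minimum at the reactant end of the path at ωB97M-V/def2-TZVP//B3LYP-D3(BJ)/def2-SVP in the gas phase.

How far has the bond change come at that point? Judged by how far the bond change has come at the transition state, 47% (under 40% early, over 60% late), the transition state is central; the per cent of the stretch says where it lies on the way, which is another measure.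

I return to C5-C6 on the product side of the transition state. The point at 74% of the stretch of the path in which the bonds change has an electronic energy at B3LYP-D3(BJ)/def2-SVP in the gas phase of 23.0 kcal/mol above the minimum at the reactant end of the path, with 2.42 Å for C5-C6 (bond order 0.18).

From the point at 74% of that stretch the energy has 31.3 kcal/mol yet to fall to the minimum at the product end of the path. The calculation gives a reaction energy that comes to -8.3 kcal/mol in electronic energy between the minima at the two ends of the path at B3LYP-D3(BJ)/def2-SVP in the gas phase.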